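In the step `COC(=O)CC[CH:9]=[O+:6][BH3-:5]>>COC(=O)CC[CH2:9][O:6][BH2:5]`, a boron atom sits on the oxygen O6 of a carbonyl group, and the carbonyl carbon C9 carries a chain of two methylene groups that ends in a methyl ester. The step drawn here, read from left to right, is a hydride shift from boron to carbon in the Lewis adduct of a borane and a carbonyl compound. The reactant is the adduct of an aldehyde and borane: C9 bears one hydrogen and is double-bonded to O6, B5 bears three hydrogens, H5 among them, and the drawing gives O6 a formal positive charge and B5 a formal negative charge. The product is a neutral molecule in which O6 stands between C9 and B5. C9 is now a methylene carbon with two hydrogens, the former H5 one of them, and B5 bears two hydrogens. The one new bond on the product side is H5-C9. B5-H5 is lost, and C9-O6 drops to a single bond. By reaction energy is meant the difference between the reactant and the product, each at its lowest located minimum; the geometries come from B3LYP-D3(BJ)/def2-SVP and stay the same at both levels; all energies are electronic energies in the gas phase. The reaction energy of this step is -36.9 kcal/mol at B3LYP-D3(BJ)/def2-SVP, -36.3 kcal/mol at B3LYP-D3(BJ)/def2-TZVP: a shift of +0.6 kcal/mol. Over 253 counted steps of this class, the median shift is +1.1 kcal/mol, with eight of ten between +0.3 kcal/mol and +1.5 kcal/mol; among those counted, this step lies inside that span. With a further step of this class in hand, the reaction energy at B3LYP-D3(BJ)/def2-TZVP is estimated as the one at B3LYP-D3(BJ)/def2-SVP plus 1.1 kcal/mol, give or take 0.8 kcal/mol, as far as that span reaches from the median; the margin tells how well the one level can stand in for the other in this class, not how accurate either is. On this step: -36.9 kcal/mol plus 1.1 kcal/mol gives -35.8 kcal/mol; at B3LYP-D3(BJ)/def2-TZVP the calculation gives -36.3 kcal/mol; the difference, 0.5 kcal/mol, is inside the margin.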